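`CC[S:8][O:9][CH2:1][C:5]#[C:3]COC(C)=O`

Five atoms make up the ring at the saddle point of this step, S8, O9, C1, C5 and C3, and the reaction as drawn shows where each of them starts and ends: `CC[S:8][O:9][CH2:1][C:5]#[C:3]COC(C)=O>>CC[S@@:8](=[O:9])[C:3](COC(C)=O)=[C:5]=[CH2:1]`. As drawn, from left to right, this step is a [2,3]-sigmatropic rearrangement of a propargylic sulfenate to an allenyl sulfoxide. In the reactant S8 is bonded to O9, O9 to C1, C1 to C5, and C5 to C3 through a triple bond. The new bond C3-S8 forms, and C1-O9 breaks. In the drawing, C5-C1 rises to a double bond, O9-S8 rises to a double bond, and the triple bond C3-C5 drops to a double bond. The ethyl group stays on S8, and the side chain with the ester group stays on C3.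

The saddle point and the minima on both sides were optimised at B3LYP-D3(BJ)/def2-SVP in the gas phase, and each other level in this discussion is a single-point energy on those geometries. How high is the barrier of this step at each level? How far does each level stand from the geometry's own? What sign does the reaction energy carry at each? What follows is electronic energy at B3LYP-D3(BJ)/def2-SVP in the gas phase, with each barrier counted from the reactant at its lowest located minimum, wherever nothing else is named.

Five other levels are available. Three of them share one basis set and the remaining two share a second one, so they are taken in that order. Within the first group, going from B3LYP-D3(BJ)/def2-SVP to B3LYP/6-31G(d)//B3LYP-D3(BJ)/def2-SVP, in electronic energy in the gas phase, raises the barrier, counted from the reactant at its lowest located minimum, by 2.0 kcal/mol. Staying with that basis set, going from B3LYP-D3(BJ)/def2-SVP to B3LYP-D3(BJ)/6-31G(d)//B3LYP-D3(BJ)/def2-SVP, in electronic energy in the gas phase, lowers the barrier, counted from the reactant at its lowest located minimum, by 2.1 kcal/mol. The third member of the group brings in a different functional, and here going from B3LYP-D3(BJ)/def2-SVP to M06-2X/6-31G(d)//B3LYP-D3(BJ)/def2-SVP, in electronic energy in the gas phase, raises the barrier, counted from the reactant at its lowest located minimum, by 3.6 kcal/mol. Turning to the second basis set, going from B3LYP-D3(BJ)/def2-SVP to M06-2X/def2-TZVP//B3LYP-D3(BJ)/def2-SVP, in electronic energy in the gas phase, moves the barrier, counted from the reactant at its lowest located minimum, by 0.6 kcal/mol: the two values count as about the same. The last level pairs that basis set with yet another functional, and going from B3LYP-D3(BJ)/def2-SVP to PBE0-D3(BJ)/def2-TZVP//B3LYP-D3(BJ)/def2-SVP, in electronic energy in the gas phase, lowers the barrier, counted from the reactant at its lowest located minimum, by 6.5 kcal/mol.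

Now for the barriers themselves, in the same order of levels with the geometry's own at the head: on the geometries optimised at B3LYP-D3(BJ)/def2-SVP, the saddle point's and those of the minima on both sides, the barrier in electronic energy above the reactant at its lowest located minimum in the gas phase comes to 18.0 kcal/mol at B3LYP-D3(BJ)/def2-SVP, 20.0 kcal/mol at B3LYP/6-31G(d), 15.9 kcal/mol at B3LYP-D3(BJ)/6-31G(d), 21.6 kcal/mol at M06-2X/6-31G(d), 18.6 kcal/mol at M06-2X/def2-TZVP and 11.5 kcal/mol at PBE0-D3(BJ)/def2-TZVP.

The last question concerns the two ends of the step, the propargylic sulfenate `CCSOCC#CCOC(C)=O` and the allenyl sulfoxide `C=C=C(COC(C)=O)[S@](=O)CC`. Here the geometry's own level comes first, with a reaction energy of 2.5 kcal/mol at B3LYP-D3(BJ)/def2-SVP in the gas phase, in electronic energy, between the reactant and the product, each at its lowest located minimum. On the first basis set the calculation gives a reaction energy of 3.0 kcal/mol at B3LYP/6-31G(d)//B3LYP-D3(BJ)/def2-SVP in the gas phase, in electronic energy, between the reactant and the product, each at its lowest located minimum, then a reaction energy of -0.9 kcal/mol at B3LYP-D3(BJ)/6-31G(d)//B3LYP-D3(BJ)/def2-SVP in the gas phase, in electronic energy, between the reactant and the product, each at its lowest located minimum, and then a reaction energy of 5.0 kcal/mol at M06-2X/6-31G(d)//B3LYP-D3(BJ)/def2-SVP in the gas phase, in electronic energy, between the reactant and the product, each at its lowest located minimum. On the second basis set it arrives at a reaction energy of -3.3 kcal/mol at M06-2X/def2-TZVP//B3LYP-D3(BJ)/def2-SVP in the gas phase, in electronic energy, between the reactant and the product, each at its lowest located minimum and a reaction energy of -10.2 kcal/mol at PBE0-D3(BJ)/def2-TZVP//B3LYP-D3(BJ)/def2-SVP in the gas phase, in electronic energy, between the reactant and the product, each at its lowest located minimum.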